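`C1COC([C@H:7]([O:9][CH:5]=[CH2:8])[CH:2]=[CH2:1])O1>>C1COC(/[CH:7]=[CH:2]/[CH2:1][CH2:8][CH:5]=[O:9])O1`

`c1cc([C@@H:7]([O:9][CH:5]=[CH2:8])[CH:2]=[CH2:1])ccn1>>c1cc(/[CH:7]=[CH:2]/[CH2:1][CH2:8][CH:5]=[O:9])ccn1`

The pair shown is made of two reactions of a single class: from left to right as drawn, a Claisen-type [3,3]-sigmatropic rearrangement of an allyl vinyl or allyl aryl ether, sulfide or amine each time.

The single change between the two structures is the group on C7: a ring of two oxygens and three carbons in the 1,3-dioxolan-2-yl member, and a ring of one nitrogen and five carbons in the 4-pyridyl member. On the left-hand side of each reaction stands an ether. O9 joins C7 to C5, C5 is double-bonded to the end carbon C8, and C7 also carries C2, which is double-bonded to the end carbon C1. On the right-hand side stands an open chain, running C5, C8, C1, C2, C7, with an aldehyde at one end, made of C5 and O9, and the group at the other. The bonds are the same in both members. The right-hand side has a new bond, C8-C1, and the O9-C7 bond is gone. C5-O9 rises to a double bond, C7-C2 rises to a double bond, C8-C5 drops to a single bond and C2-C1 drops to a single bond. On both sides the group sits directly on C7, an atom whose bonds change. C8-C1 sits one atom off from C7, with C2 between them.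

Right-hand side less left-hand side, taken between the reactant and the product, each at its lowest located minimum: that is either member's reaction energy; lower means more negative or less positive, and a lower member is named only where the two differ by more than 1.0 kcal/mol; only the level changes; the reaction energies stay electronic and in the gas phase; the four numbers rest on the structures optimised at B3LYP-D3(BJ)/def2-SVP. At B3LYP/def2-SVP the reaction energy of the 1,3-dioxolan-2-yl member is -17.3 kcal/mol and that of the 4-pyridyl member -23.5 kcal/mol; the 4-pyridyl member's reaction energy is the lower of the two, by 6.2 kcal/mol. At B3LYP-D3(BJ)/def2-SVP the 1,3-dioxolan-2-yl member shows a reaction energy of -17.4 kcal/mol, the 4-pyridyl member one of -21.1 kcal/mol, so that the 4-pyridyl member lies 3.7 kcal/mol lower. Run the 4-pyridyl member's reaction forwards and the 1,3-dioxolan-2-yl member's backwards, on paper: the energy of that exchange is the 4-pyridyl member's reaction energy less the 1,3-dioxolan-2-yl member's. The shifts from B3LYP/def2-SVP to B3LYP-D3(BJ)/def2-SVP are -0.1 kcal/mol (the 1,3-dioxolan-2-yl member) and +2.4 kcal/mol (the 4-pyridyl member): the difference goes from -6.2 kcal/mol to -3.7 kcal/mol, a change of 2.5 kcal/mol. The count for this class covers 1,479 pairs built from 1,517 reactions: the median sizes are 1.5 kcal/mol for the shift of a reaction energy and 0.7 kcal/mol for the change of a difference; in eight pairs out of ten the change stays at 1.5 kcal/mol or less; of 1,088 pairs with a lower member at B3LYP/def2-SVP, that member is still the lower at B3LYP-D3(BJ)/def2-SVP in 931, the other one in 5, and the call is too close in 152; this pair was itself counted. For one more pair from the class, estimate the difference at B3LYP-D3(BJ)/def2-SVP by the one at B3LYP/def2-SVP; eight times out of ten the two lie within 1.5 kcal/mol; the lower member stays the lower in 931 of 1,088 pairs that can be ranked; single reaction energies are shifted at least twice as much, 1.5 kcal/mol against 0.7 kcal/mol in the median; agreement between the two settings is counted; the accuracy of either level is a separate matter. The rule, applied to this pair, misses by 2.5 kcal/mol, outside the 1.5 kcal/mol allowed; the ranking is the same both times: the 4-pyridyl member lies lower at B3LYP/def2-SVP and at B3LYP-D3(BJ)/def2-SVP.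

How often such an estimate holds was counted on some computed cases of the class; for further cases it may hold less often.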